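Which bonds have to be made, and which broken, in `C/[N:3]=[N+:2](\C)[N-:6]C(=O)C(F)F.CC(=O)[C:4]#[CH:5]>>CC(=O)[C:4]1=[CH:5][N:6](C(=O)C(F)F)[N:2](C)[N:3]1C`?

As drawn, from left to right, this step is a 1,3-dipolar cycloaddition of an azimine to an alkyne.

Two bonds form: N3-C4 and N6-C5. None of the bonds drawn in the reactants breaks outright. N3-N2 drops to a single bond, and C4-C5 drops to a double bond. N2-N6 is drawn as a single bond on both sides of the arrow.

What is the first molecule? It is a chain of three nitrogen atoms, N3, N2 and N6. N3 bears a methyl group and is doubly bonded to N2. N2 bears a second methyl group and the formal positive charge. N6 bears the formal negative charge and a difluoroacetyl group, whose carbonyl carbon is bonded directly to N6. The carbon beyond that carbonyl bears two fluorine atoms and a hydrogen.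

What is the second molecule? It is a terminal alkyne, with C4 and C5 joined by the triple bond. C5 is the end of the chain and bears one hydrogen. C4 bears an acetyl group.

Which end meets which? N3, with its methyl group, bonds to C4, the carbon with the acetyl group. N6, with its difluoroacetyl group, bonds to C5, the carbon with the hydrogen. N2 gains no new partner.

What is new in the product? The formal charges of the first molecule are gone, and a five-membered ring of three nitrogen atoms and two carbon atoms has appeared, with its double bond between C4 and C5. Each ring atom keeps the group it brought.

Geometries from B3LYP-D3(BJ)/def2-SVP; on them electronic energies in the gas phase, barriers from the complex of the two partners. From the separated molecules this step's barrier at B3LYP-D3(BJ)/def2-SVP reads -1.6 kcal/mol: the minus sign means that the saddle point lies below them; they first bind to a complex 14.5 kcal/mol below them, and from that complex the barriers here are counted. The depth of the complex is no sharp number here: in a double-zeta basis close partners borrow each other's basis functions, and that lowers both the complex and the transition state by a few kcal/mol against the separated molecules.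

At B3LYP-D3(BJ)/def2-SVP this step's barrier is 12.9 kcal/mol, at B3LYP-D3(BJ)/def2-TZVP 14.6 kcal/mol: a move by +1.7 kcal/mol. Over 304 steps of the class, computed alike, that change has a median of +2.2 kcal/mol; its middle eight tenths run from +1.6 kcal/mol to +2.8 kcal/mol: this step lies inside that span. What to allow for on a next step of this class computed alike: 0.6 kcal/mol around the barrier at B3LYP-D3(BJ)/def2-SVP with the class's median added, as in eight of ten or more of these steps. This step's own sum, 15.1 kcal/mol, misses its barrier at B3LYP-D3(BJ)/def2-TZVP by 0.5 kcal/mol: within the allowance; taken as it is, the barrier at B3LYP-D3(BJ)/def2-SVP misses that at B3LYP-D3(BJ)/def2-TZVP by 1.7 kcal/mol; this step is one of the 304 steps counted.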